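`Br[c:3]1o[cH:1][cH:7][cH:9]1.FC(F)[CH:8]=[O:5]`

Look at C8, the aldehyde carbon of the dienophile. That is the one position we change today, and four groups are tried on it: difluoromethyl, acetoxymethyl, dimethoxymethyl and 1,3-dioxolan-2-yl. Everything else stays put. The diene in every member is `Br[c:3]1[cH:9][cH:7][cH:1]o1`, a furan ring with bromine on C3. Let me write the first member out in full, so that you have the atoms in front of you: `Br[c:3]1o[cH:1][cH:7][cH:9]1.FC(F)[CH:8]=[O:5]>>FC(F)[C@@H:8]1[C@:3]2(Br)O[C@@H:1]([CH:7]=[CH:9]2)[O:5]1`.

What happens in that drawing? Two bonds form, C3-C8 and C1-O5. Walk along the atoms: C3, C9, C7, C1, O5, C8, and you are back at C3. In all four members, the reacting atoms form a ring of six atoms at the transition state.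

Now look at the bonds that are already there. C8-O5 drops to a single bond. C3-C9 drops to a single bond, and so does C7-C1. C9-C7 rises to a double bond. The product you reach is `FC(F)[C@H:8]1[O:5][C@@H:1]2[CH:7]=[CH:9][C@@:3]1(Br)O2`. Can you find the old furan oxygen in it? It now links C3 and C1 as a one-atom bridge, and the bromine is still on C3. C8 keeps its hydrogen in every member and ends up bonded to C3, to O5 and to the group.

So what differs from member to member? Only the aldehyde partner: `[O:5]=[CH:8]C(F)F`, `CC(=O)OC[CH:8]=[O:5]`, `COC([CH:8]=[O:5])OC` and `[O:5]=[CH:8]C1OCCO1`. Where does the change sit relative to the reacting atoms? Right on one of them. In each aldehyde the group is joined to C8 through a carbon atom, one bond away from C8.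

What stands on that carbon? Sort the groups as drawn. In the difluoromethyl group it carries two fluorines and one hydrogen. In the acetoxymethyl group it carries two hydrogens and one oxygen, and that oxygen belongs to an ester. The dimethoxymethyl and 1,3-dioxolan-2-yl groups form a pair: in both, the carbon carries two oxygens and one hydrogen. In the dimethoxymethyl group, those oxygens belong to two separate methoxy groups. In the 1,3-dioxolan-2-yl group, a two-carbon link ties them into a five-membered ring.

That leaves three questions open. How high is each barrier? What do the new bonds look like at the transition state? And which other quantity goes along with the barrier?

Start with the climb. From here on, what follows is electronic energy at ωB97M-V/def2-TZVP on geometries from B3LYP-D3(BJ)/def2-SVP in the gas phase, with each barrier counted from the separated molecules, wherever nothing else is named. The members are compared by their exo transition states, and the endo ones are left out. Which group sits at the top? The highest barrier in electronic energy above the separated molecules at ωB97M-V/def2-TZVP//B3LYP-D3(BJ)/def2-SVP in the gas phase in the series is 24.9 kcal/mol, for the acetoxymethyl member. Next to it stands a barrier for the difluoromethyl member of 20.6 kcal/mol in electronic energy above the separated molecules at ωB97M-V/def2-TZVP//B3LYP-D3(BJ)/def2-SVP in the gas phase. Now turn to the pair with two oxygens, where you meet a barrier for the dimethoxymethyl member of 21.9 kcal/mol in electronic energy above the separated molecules at ωB97M-V/def2-TZVP//B3LYP-D3(BJ)/def2-SVP in the gas phase. Its partner in that pair comes with a barrier for the 1,3-dioxolan-2-yl member of 20.9 kcal/mol in electronic energy above the separated molecules at ωB97M-V/def2-TZVP//B3LYP-D3(BJ)/def2-SVP in the gas phase. Across the whole series you are looking at a range of 4.3 kcal/mol between the lowest and the highest value of the barrier in electronic energy above the separated molecules at ωB97M-V/def2-TZVP//B3LYP-D3(BJ)/def2-SVP in the gas phase in the series.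

Now the transition states themselves, one quantity at a time. How long is the forming C3-C8 bond there? In rising order of the length of C3-C8 at the transition state: the 1,3-dioxolan-2-yl member, 1.90 Å; the dimethoxymethyl member, 1.94 Å, and the acetoxymethyl member, 1.95 Å, and the difluoromethyl member, 1.95 Å, about the same. And the forming C1-O5 bond? In rising order of the length of C1-O5 at the transition state: the acetoxymethyl member, 1.97 Å, and the difluoromethyl member, 1.98 Å, and the dimethoxymethyl member, 1.98 Å, about the same; the 1,3-dioxolan-2-yl member, 2.03 Å.

Lengths give you distances. For the share of each bond's change you need another measure, and here bond orders are Wiberg bond orders in the IAO basis, at B3LYP-D3(BJ)/def2-SVP. How far has each new bond come? Take them member by member. C3-C8 stands at 57% of its change in bond order at the transition state of the difluoromethyl member, and C1-O5 stands at 41% of its change in bond order. Next, C3-C8 stands at 58% of its change in bond order at the transition state of the acetoxymethyl member, and C1-O5 stands at 42% of its change in bond order. Then C3-C8 stands at 58% of its change in bond order at the transition state of the dimethoxymethyl member, and C1-O5 stands at 41% of its change in bond order. Now C3-C8 stands at 60% of its change in bond order at the transition state of the 1,3-dioxolan-2-yl member, and C1-O5 stands at 38% of its change in bond order. Set those two side by side and you find that at the transition state of the 1,3-dioxolan-2-yl member, C1-O5 is less advanced than C3-C8. And where on the path does the saddle point stand? The transition state is central in all four members.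

One quantity remains, and it belongs to the whole reaction: the energy of the product against the energy of the two starting molecules. For the group with two fluorines, the calculation gives a reaction energy of -4.8 kcal/mol in electronic energy between the separate, relaxed molecules of the two sides at ωB97M-V/def2-TZVP//B3LYP-D3(BJ)/def2-SVP in the gas phase for the difluoromethyl member. Beside it stands a reaction energy of -1.4 kcal/mol in electronic energy between the separate, relaxed molecules of the two sides at ωB97M-V/def2-TZVP//B3LYP-D3(BJ)/def2-SVP in the gas phase for the acetoxymethyl member. Next comes a reaction energy of -3.7 kcal/mol in electronic energy between the separate, relaxed molecules of the two sides at ωB97M-V/def2-TZVP//B3LYP-D3(BJ)/def2-SVP in the gas phase for the dimethoxymethyl member. The remaining one is a reaction energy of -3.9 kcal/mol in electronic energy between the separate, relaxed molecules of the two sides at ωB97M-V/def2-TZVP//B3LYP-D3(BJ)/def2-SVP in the gas phase for the 1,3-dioxolan-2-yl member. Does the reaction energy go along with the barrier here?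

Among the four members, in every pair that differs in both, the lower barrier in electronic energy above the separated molecules at ωB97M-V/def2-TZVP//B3LYP-D3(BJ)/def2-SVP in the gas phase goes with the lower reaction energy between the separate, relaxed molecules of the two sides.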